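I start with the drawing: `C[CH:8]=[N+:2]=[N-:6].COC(OC)/[CH:1]=[CH:3]/C>>COC(OC)[C@@H:1]1[N:6]=[N:2][C@H:8](C)[C@H:3]1C`. On the left, C8 carries a methyl group and one hydrogen. C8 is bonded to N2, and N2 is bonded to the terminal N6. In the alkene, C1 carries a carbon with two methoxy groups, C3 carries a methyl group, and a double bond joins C1 and C3.

The step drawn here, read from left to right, is a 1,3-dipolar cycloaddition of a diazo compound to an alkene.

Now I pair the ends. C8 meets C3, and N6 meets C1. Two bonds form, C8-C3 and N6-C1. C3-C1 drops to a single bond, and so does C8-N2. The product holds a ring of five atoms: C1, N6, N2, C8 and C3. At the saddle point, the calculation has the reacting atoms in a ring of five atoms.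

The saddle point and the minima on both sides were optimised at B3LYP-D3(BJ)/def2-SVP. Every other level here is a single point on those geometries. I have three questions. How high is the barrier at the level of the geometry? How far does that number differ at the other levels? What becomes of the reaction energy?

Here the level is B3LYP-D3(BJ)/def2-SVP in the gas phase, energies are told in electronic energy and a barrier is measured from the separated molecules, save where something else is named. I begin with the geometry's own level, which gives an 8.8 kcal/mol barrier at B3LYP-D3(BJ)/def2-SVP in the gas phase, in electronic energy, above the separated molecules. For the whole step, I note a reaction energy of -37.2 kcal/mol at B3LYP-D3(BJ)/def2-SVP in the gas phase, in electronic energy, between the separate, relaxed molecules of the two sides.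

Next I keep the functional and the basis set and leave out the dispersion term. I write down an 18.1 kcal/mol barrier at B3LYP/def2-SVP//B3LYP-D3(BJ)/def2-SVP in the gas phase, in electronic energy, above the separated molecules. The whole step comes to a reaction energy of -28.9 kcal/mol at B3LYP/def2-SVP//B3LYP-D3(BJ)/def2-SVP in the gas phase, in electronic energy, between the separate, relaxed molecules of the two sides. At B3LYP-D3(BJ)/def2-SVP, in electronic energy, the D3(BJ) dispersion term lowers the barrier, counted from the separated molecules, by 9.3 kcal/mol.

Now I change both the functional and the basis set. This brings a 10.8 kcal/mol barrier at PBE0-D3(BJ)/def2-TZVP//B3LYP-D3(BJ)/def2-SVP in the gas phase, in electronic energy, above the separated molecules. Beside it I place a reaction energy of -41.7 kcal/mol at PBE0-D3(BJ)/def2-TZVP//B3LYP-D3(BJ)/def2-SVP in the gas phase, in electronic energy, between the separate, relaxed molecules of the two sides. Set against B3LYP-D3(BJ)/def2-SVP, PBE0-D3(BJ)/def2-TZVP//B3LYP-D3(BJ)/def2-SVP raises the barrier, counted from the separated molecules, by 2.0 kcal/mol; both barriers are in electronic energy in the gas phase.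

One level remains, with another functional on that same basis set. Here I find a 14.8 kcal/mol barrier at ωB97X-D/def2-TZVP//B3LYP-D3(BJ)/def2-SVP in the gas phase, in electronic energy, above the separated molecules. The whole step stands at a reaction energy of -40.1 kcal/mol at ωB97X-D/def2-TZVP//B3LYP-D3(BJ)/def2-SVP in the gas phase, in electronic energy, between the separate, relaxed molecules of the two sides. Set against B3LYP-D3(BJ)/def2-SVP, ωB97X-D/def2-TZVP//B3LYP-D3(BJ)/def2-SVP raises the barrier, counted from the separated molecules, by 6.0 kcal/mol; both barriers are in electronic energy in the gas phase.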